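Notes to self on the cycloaddition of the chlorodiene `[CH2:9]=[CH:8]/[CH:1]=[CH:5]\Cl` with the unsaturated lactone `O=C1[CH:7]=[CH:3]CO1`. Reading the drawn structures: the diene chain runs C5, C1, C8, C9. C5 carries the chlorine, C9 is a plain methylene end. In the lactone, a ring of five atoms, the reacting double bond is C7-C3. C7 sits next to the carbonyl carbon, C3 next to the ring methylene that is bonded to the ring oxygen.

With labels the whole step is `Cl/[CH:5]=[CH:1]\[CH:8]=[CH2:9].O=C1OC[CH:3]=[CH:7]1>>O=C1OC[C@H:3]2[C@@H:5](Cl)[CH:1]=[CH:8][CH2:9][C@@H:7]12`. Two bonds form: C9-C7 is a new bond, and C5-C3 is a new bond, so the chlorine-bearing carbon ends up joined to the carbon remote from the carbonyl group. C9-C8 drops to a single bond, C1-C5 drops to a single bond, C7-C3 drops to a single bond, and C8-C1 rises to a double bond. The product `O=C1OC[C@H:3]2[C@@H:5](Cl)[CH:1]=[CH:8][CH2:9][C@@H:7]12` has a new carbocycle fused to the lactone ring along C7-C3. At the saddle point the reacting atoms form a ring of six atoms, and the approach is exo.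

What is open: how high is the barrier, how much energy does the step give back, and how far does each answer depend on the level that is named with it?

Convention for everything below: the level is B3LYP-D3(BJ)/def2-SVP in the gas phase and the energies are given in electronic energy, unless something else is named; a barrier is counted from the separated molecules. All structures were optimised there; every other level is a single point on those structures.

At the geometry's own level the calculation finds a 19.8 kcal/mol barrier in electronic energy above the separated molecules at B3LYP-D3(BJ)/def2-SVP in the gas phase. Beside it stands a reaction energy of -42.3 kcal/mol in electronic energy between the separate, relaxed molecules of the two sides at B3LYP-D3(BJ)/def2-SVP in the gas phase.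

Now the other levels, name by name. The undispersed relative comes with a 31.8 kcal/mol barrier in electronic energy above the separated molecules at B3LYP/6-31G(d)//B3LYP-D3(BJ)/def2-SVP in the gas phase. As a shift, set against B3LYP-D3(BJ)/def2-SVP, B3LYP/6-31G(d)//B3LYP-D3(BJ)/def2-SVP raises the barrier, counted from the separated molecules, by 12.0 kcal/mol, both in electronic energy in the gas phase. Its counterpart for the whole step is a reaction energy of -31.4 kcal/mol in electronic energy between the separate, relaxed molecules of the two sides at B3LYP/6-31G(d)//B3LYP-D3(BJ)/def2-SVP in the gas phase.

Same basis set, next name: I get a 23.5 kcal/mol barrier in electronic energy above the separated molecules at M06-2X/6-31G(d)//B3LYP-D3(BJ)/def2-SVP in the gas phase, and set against B3LYP-D3(BJ)/def2-SVP, M06-2X/6-31G(d)//B3LYP-D3(BJ)/def2-SVP raises the barrier, counted from the separated molecules, by 3.7 kcal/mol, both in electronic energy in the gas phase.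

Then the two range-separated entries of one family. On the geometry's basis set, set against B3LYP-D3(BJ)/def2-SVP, ωB97X-D/def2-SVP//B3LYP-D3(BJ)/def2-SVP raises the barrier, counted from the separated molecules, by 5.1 kcal/mol, both in electronic energy in the gas phase. On the other basis set, set against B3LYP-D3(BJ)/def2-SVP, ωB97X-D/6-311+G(d,p)//B3LYP-D3(BJ)/def2-SVP raises the barrier, counted from the separated molecules, by 7.7 kcal/mol, both in electronic energy in the gas phase.

The remaining level yields a 27.5 kcal/mol barrier in electronic energy above the separated molecules at ωB97M-V/def2-TZVP//B3LYP-D3(BJ)/def2-SVP in the gas phase. For it, set against B3LYP-D3(BJ)/def2-SVP, ωB97M-V/def2-TZVP//B3LYP-D3(BJ)/def2-SVP raises the barrier, counted from the separated molecules, by 7.7 kcal/mol, both in electronic energy in the gas phase.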